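On seeing `C[S:3][O:5][C@H:8](c1ccccn1)[C:4]#[CH:7]>>C[S@:3]([CH:7]=[C:4]=[CH:8]c1ccccn1)=[O:5]`, the forecaster thought of one continuous motion in which the sulfur lone pair would reach C7 while C8-O5 would open.

As drawn, from left to right, this step is a [2,3]-sigmatropic rearrangement of a propargylic sulfenate to an allenyl sulfoxide.

What do the drawn structures settle? On the left, a methyl group sits on S3, S3 is joined to O5, and O5 is joined to C8. C8 carries a hydrogen and a pyridyl ring and is bonded to C4, and C4 is tied by a triple bond to the terminal carbon C7. On the right, S3 keeps its methyl group and O5 and has taken on C7, while C7, C4 and C8 form a cumulated allene that ends at the carbon with the pyridyl ring. C7-S3 forms and C8-O5 breaks. C4-C8 rises to a double bond, C7-C4 drops to a double bond, and O5-S3 gains double-bond character. The stereocentre drawn at C8 on the left is gone on the right, where S3 is the stereocentre. The reacting atoms S3, O5, C8, C4 and C7 form a ring of five atoms at the transition state.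

How high should the climb be? The forecaster reasoned that a weak sulfur-oxygen single bond plus a carbon-oxygen bond would be traded for a very strong sulfoxide bond. The forecaster assumed that the pyridyl ring would stabilise whatever positive or radical-like character developed at C8. The cleavage should be eased by that ring. The small methyl group should leave the sulfur lone pair free to reach C7. The forecaster concluded that so exothermic a shift should have a low barrier.

Where on the path should the transition state sit? The forecaster reasoned that a step releasing much energy should pass through an early transition state. Such a structure would leave C8-O5 only moderately stretched. C7-S3 would still be long, with its final length yet to come.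

Now the computed path, beginning with the saddle point itself. Is it a true one, and does anything lie between the two ends? The calculation finds a single imaginary frequency of 237i cm-1, and the path has a single stage. Of the stretching of the two forming and breaking bonds in the imaginary mode, C8-O5 makes up 55%.

How high is the climb on this path? In all that comes, unless something else is named, barriers are counted from the minimum at the reactant end of the path and given in electronic energy with zero-point energy, in the gas phase, at B3LYP-D3(BJ)/def2-TZVP//B3LYP-D3(BJ)/def2-SVP. One set of structures, the saddle point and the minima on both sides as optimised at B3LYP-D3(BJ)/def2-SVP, gives a barrier in electronic energy with zero-point energy above the minimum at the reactant end of the path in the gas phase of 16.6 kcal/mol at B3LYP-D3(BJ)/def2-SVP, 24.5 kcal/mol at M06-2X/6-311+G(d,p), 25.1 kcal/mol at M06-2X/6-31G(d), 13.5 kcal/mol at PBE0-D3(BJ)/def2-TZVP and 11.3 kcal/mol at B3LYP-D3(BJ)/def2-TZVP. The blind forecast of 18.0 kcal/mol for the barrier in electronic energy with zero-point energy above the minimum at the reactant end of the path at B3LYP-D3(BJ)/def2-TZVP//B3LYP-D3(BJ)/def2-SVP in the gas phase turned out 6.7 kcal/mol too high.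

What separates the two ends of the path? Between them the calculation places a -12.4 kcal/mol reaction energy at B3LYP-D3(BJ)/def2-TZVP//B3LYP-D3(BJ)/def2-SVP in the gas phase, in electronic energy with zero-point energy, between the minima at the two ends of the path.

What do the two bonds measure at the saddle point? The oxygen side comes next, where the optimised structures carry C8-O5 at 1.44 Å at the reactant end of the path and C8-O5 at 1.95 Å at the transition state. The forecast of 1.98 Å for C8-O5 turned out 0.03 Å too long, which counts as a hit.

The sulfur side has C7-S3 at 2.55 Å and C7-S3 at 1.85 Å at the product end of the path. The blind forecast of 2.40 Å for C7-S3 at the transition state turned out 0.15 Å too short, which counts as a hit.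

What has become of the electrons around the ring at the saddle point? For this question, by bond order is meant the Wiberg bond order in the IAO basis, by charge the IAO charge, at B3LYP-D3(BJ)/def2-SVP. The saddle point carries a C4-C8 bond order of 1.32 at the transition state, an O5-S3 bond order of 1.14 and a C7-C4 bond order of 2.51. Sulfur is assigned a charge of 0.32 e on S3 at the reactant end of the path and a charge of 0.62 e on S3 at the transition state. Oxygen is assigned a charge of -0.49 e on O5 at the reactant end of the path and a charge of -0.64 e on O5 at the transition state.

One question remains: how far along the path does the saddle point lie? The computed structure has a C7-S3 bond order of 0.25 and a C8-O5 bond order of 0.44. In terms of progress, C7-S3 has made 31% of its change in bond order, and C8-O5 has made 53% of its change in bond order. The calculation also yields a synchronicity of 0.74 at the transition state. The two forming and breaking bonds have made 42% of their change in bond order on average at the transition state. The blind forecast that the transition state would be early does not hold: this is a central transition state. For steps of this kind the more reliable ωB97M-V/def2-TZVP puts the barrier about 5 kcal/mol lower than M06-2X/6-311+G(d,p) does. For steps of this kind ωB97M-V/def2-TZVP puts the reaction energy about 5 kcal/mol higher than B3LYP-D3(BJ)/def2-TZVP does, which would make it about -7 kcal/mol with zero-point energy for this step.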